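How high is the barrier of this step, and what should I allow for on the next one of its kind?

In `O=[N+]([O-])c1ccc([C@@H:7]2C[CH:1]=[CH:2][CH:3]=[CH:4]2)cc1>>O=[N+]([O-])c1ccc([C:7]2=[CH:4][CH:3]=[CH:2][CH2:1]C2)cc1`, C7 carries H7 and a benzene ring that bears a nitro group para to C7. The step drawn here, read from left to right, is a [1,5]-sigmatropic hydrogen shift.

Let us go through the drawing patiently. The reactant holds a carbocycle of six atoms, with two carbon-carbon double bonds joined by a single bond, one methylene group and one ring carbon that bears the aryl substituent. Around that ring, C7 is bonded to C4 on one side and to the unlabelled methylene on the other, and the methylene is bonded to C1. C1 and C2 share a double bond, C3 and C4 share the other, and a single bond links C2 and C3. C1, C2, C3 and C4 each bear one hydrogen and no substituent. Every labelled atom lies in the carbocycle; the nitro group and its benzene ring take part in no bond change.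

Now the change itself. H7-C7 breaks and H7-C1 forms, so the hydrogen passes between two ring atoms that are both bonded to the one methylene. Along the chain from C7 through C4, C3 and C2 to C1, the bonds then alternate: C7-C4 rises to a double bond, C4-C3 drops to a single bond, C3-C2 rises to a double bond, and C2-C1 drops to a single bond. New in the product are the double bonds C7-C4 and C3-C2, a C7 that bears the aryl group and no hydrogen, and a C1 that bears two hydrogens, H7 among them.

Both barriers are electronic energies in the gas phase, counted from the reactant at its lowest located minimum, on geometries from B3LYP-D3(BJ)/def2-SVP. At B3LYP-D3(BJ)/def2-SVP this step's barrier is 38.8 kcal/mol, at ωB97M-V/def2-TZVP 41.2 kcal/mol: a move by +2.4 kcal/mol. That move has a median of +3.3 kcal/mol in its class (502 steps computed alike) and runs from +0.8 kcal/mol to +4.5 kcal/mol in eight of ten: this step lies inside that span. What to allow for on a next step of this class computed alike: 2.5 kcal/mol around the barrier at B3LYP-D3(BJ)/def2-SVP with the class's median added, as in eight of ten or more of these steps. For this step too the sum came within the allowance: 42.1 kcal/mol, 0.9 kcal/mol from its barrier at ωB97M-V/def2-TZVP.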